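`COC(=O)[C:4]1=[C:3](C(OC)OC)[CH2:1][S:6](=O)(=O)[CH2:2]1`

Start with the bonds C1-S6 and C2-S6, and with C1-C3, C4-C2 and C3-C4, in `COC(=O)[C:4]1=[C:3](C(OC)OC)[CH2:1][S:6](=O)(=O)[CH2:2]1>>COC(=O)[C:4]([C:3](C(OC)OC)=[CH2:1])=[CH2:2].O=[S:6]=O`.

The step drawn here, read from left to right, is a cheletropic loss of sulfur dioxide from a 3-sulfolene to a diene.

What is the starting molecule? It is a five-membered ring of S6, C1, C3, C4 and C2. S6 carries two oxygen atoms, each doubly bonded, and is joined to the methylene carbons C1 and C2. C3 and C4 are the ring carbons joined by the double bond.

What sits at the reacting atoms? C3 bears a dimethoxymethyl group, a carbon with two methoxy groups and one hydrogen. C4 bears a methyl ester group, attached through its carbonyl carbon. C1 and C2 each carry two hydrogens and no further substituent.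

Which bonds change? Two bonds break: C1-S6 and C2-S6. S6 ends up with its two oxygen atoms as sulfur dioxide. No bond forms between atoms that were apart in the reactant. In the drawing, C1-C3 rises to a double bond, C4-C2 rises to a double bond, and C3-C4 drops to a single bond.

What is new in the organic product? The ring is gone. C1 and C2 are now terminal methylene ends of the open diene `[CH2:2]=[C:4]([C:3](=[CH2:1])C(OC)OC)C(=O)OC`, with the dimethoxymethyl group on C3 and the ester group on C4.

B3LYP-D3(BJ)/def2-SVP, gas phase, for energies, geometries and harmonic frequencies alike; in this class one molecule passes through the saddle point, and both barriers count from the reactant at its lowest located minimum.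

A barrier with zero-point energy is the electronic barrier plus the change in the energy that vibrations retain at absolute zero.

This step's barrier is 23.6 kcal/mol in electronic energy and 21.6 kcal/mol with zero-point energy: a correction of -2.0 kcal/mol.

The class is counted over 488 steps: their median correction is -2.0 kcal/mol, and four in five of them fall between -2.2 kcal/mol and -1.7 kcal/mol; the step told here lies inside that range.

To estimate a further step of this class, take 2.0 kcal/mol off its electronic barrier and expect to be within 0.3 kcal/mol, as for at least four in five counted steps.

Here: 23.6 kcal/mol less 2.0 kcal/mol leaves 21.6 kcal/mol, against 21.6 kcal/mol computed: 0.0 kcal/mol apart, inside the margin. On the same geometries the more reliable ωB97M-V/def2-TZVP gives this step an electronic barrier of 36.8 kcal/mol.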